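`CC[C@@:4]1(C2CC2)[CH2:9][C:5](=O)[O:8]1`

I start with the drawing. The ring with the ester group has four atoms. C4 carries O8, the methylene carbon C9, an ethyl group and the group that varies. C5 is the carbonyl carbon, and it closes the ring between C9 and O8. One member has a cyclopropyl group on C4: `CC[C@@:4]1(C2CC2)[CH2:9][C:5](=O)[O:8]1`. The other has a 3-cyanophenyl group there: `CC[C@@:4]1(c2cccc(C#N)c2)[CH2:9][C:5](=O)[O:8]1`. I commit to the site: the change sits on C4 itself, an atom of the reacting ring. Now the bonds. C4-O8 breaks. C9-C5 breaks. C9-C4 rises to a double bond. O8-C5 rises to a double bond. An alkene and carbon dioxide leave the ring behind. The cyclopropyl case in full: `CC[C@@:4]1(C2CC2)[CH2:9][C:5](=O)[O:8]1>>CC[C:4](C1CC1)=[CH2:9].O=[C:5]=[O:8]`.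

Before any number, I take up the forecaster's reasoning. The forecaster reasoned that C4 would take on partial positive charge as C4-O8 stretched. It expected the cyclopropyl group to support that charge strongly. The forecaster thought the cyano group would pull electron density out of the aryl ring. It argued that this would weaken the support from the 3-cyanophenyl group. The forecaster concluded that the cyclopropyl member would have the lower barrier. It also guessed a size for the gap, and it reasoned that both groups should offer some support.

What follows is electronic energy at ωB97M-V/def2-TZVP on geometries from B3LYP-D3(BJ)/def2-SVP in the gas phase wherever nothing else is named, with each barrier counted from the reactant at its lowest located minimum. The ordering of the pair: the blind forecast that the cyclopropyl member would have the lower barrier holds: the barrier in electronic energy above the reactant at its lowest located minimum at ωB97M-V/def2-TZVP//B3LYP-D3(BJ)/def2-SVP in the gas phase for the 3-cyanophenyl member, 39.4 kcal/mol, is higher than that for the cyclopropyl member, 35.6 kcal/mol. The blind forecast of 3.0 kcal/mol for the gap by which the cyclopropyl member would lie below the other, both barriers taken in electronic energy above the reactant at its lowest located minimum at ωB97M-V/def2-TZVP//B3LYP-D3(BJ)/def2-SVP in the gas phase, came out 0.8 kcal/mol too small, which counts as a hit. The barrier in electronic energy above the reactant at its lowest located minimum at ωB97M-V/def2-TZVP//B3LYP-D3(BJ)/def2-SVP in the gas phase of the 3-cyanophenyl member lies 3.8 kcal/mol above that of the cyclopropyl member.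

Now I look inside each saddle point. The bond orders are of Wiberg's kind, in the IAO basis and the charges are IAO charges, at B3LYP-D3(BJ)/def2-SVP. The varied group sits on C4. The bond to ask about now is C4-O8. C4-O8 at the transition state of the cyclopropyl member, 2.26 Å, is longer than that bond at the transition state of the 3-cyanophenyl member, 2.21 Å. Then the other breaking bond and the charges on the reacting atoms: the two members are about the same in the C9-C5 distance, the charge on C9, the charge on C4, the charge on O8 and the charge on C5, all at the transition state.

I take each member alone. The cyclopropyl structure shows C9-C5 at 1.72 Å and C4-O8 at 2.26 Å at the transition state of the cyclopropyl member. At the transition state of the cyclopropyl member, C9-C5 is less advanced than C4-O8. The 3-cyanophenyl structure shows C9-C5 at 1.74 Å and C4-O8 at 2.21 Å at the transition state of the 3-cyanophenyl member. At the transition state of the 3-cyanophenyl member, C4-O8 is further along than C9-C5. Along the path, the transition state is central in both members.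

Now I go to where the step ends. The reaction energy in electronic energy between the separate, relaxed molecules of the two sides at ωB97M-V/def2-TZVP//B3LYP-D3(BJ)/def2-SVP in the gas phase for the cyclopropyl member, -3.9 kcal/mol, is higher than that for the 3-cyanophenyl member, -6.7 kcal/mol. I make one more check on the barriers. The barrier in electronic energy above the reactant at its lowest located minimum at B3LYP-D3(BJ)/def2-SVP in the gas phase for the cyclopropyl member, 31.4 kcal/mol, is lower than that for the 3-cyanophenyl member, 33.9 kcal/mol.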